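The groups on the reacting atoms can be read straight off the drawn reaction: `C[C:6](=O)[O:4]/[C:9](C)=[CH:2]\[C:5](C1CCC1)=[O:1]>>C[C:6](=O)[O:1]/[C:5](C1CCC1)=[CH:2]\[C:9](C)=[O:4]`. As drawn, from left to right, this step is a 1,5-shift of an acyl group between the two oxygens of an enol ester of a 1,3-dicarbonyl compound.

On the left, the acetyl group is held by its carbonyl carbon C6, which carries a methyl group and a doubly bonded oxygen of its own. C6 is tied to the chain through O4. O4 sits on C9, and C9 bears a methyl group and is joined by a double bond to C2. C2 carries a single hydrogen and is linked to C5 by a single bond. C5 is a ketone carbon: it has O1 as its carbonyl oxygen and a cyclobutyl group as its other substituent. The cyclobutane ring is attached through one of its carbons, and none of its bonds changes in this step. As drawn, O4 and C5 stand on the same side of the double bond between C9 and C2.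

The acetyl group leaves O4 and ends up on O1: O1-C6 forms and O4-C6 breaks. C6 keeps its methyl group and its carbonyl oxygen. The other changes run along the chain between the two oxygens. C9-O4 rises to a double bond, C2-C9 drops to a single bond, C5-C2 rises to a double bond, and O1-C5 drops to a single bond.

In the product, `C[C:9](=[O:4])/[CH:2]=[C:5](\[O:1][C:6](C)=O)C1CCC1`, C5 now bears O1 with the acetyl group on it, the cyclobutyl group, and a double bond to C2. C9 is now a ketone carbon, bearing O4 as its carbonyl oxygen and its methyl group.

Electronic energies in the gas phase, barriers from the reactant at its lowest located minimum; both levels on geometries from B3LYP-D3(BJ)/def2-SVP. +0.2 kcal/mol: by so much this step's barrier moves from B3LYP/def2-SVP, 11.9 kcal/mol, to B3LYP-D3(BJ)/def2-SVP, 12.1 kcal/mol. Among the 160 steps of its class computed alike the median move is -0.1 kcal/mol; between -1.7 kcal/mol and +0.3 kcal/mol lie eight of ten: this step lies inside that span. A small median move, -0.1 kcal/mol: on a next step of this class computed alike allow for 1.6 kcal/mol around the barrier at B3LYP/def2-SVP with the median added: so near the sum came to the barrier at B3LYP-D3(BJ)/def2-SVP in eight of ten or more of these steps. For this step the sum is 11.8 kcal/mol and the barrier at B3LYP-D3(BJ)/def2-SVP 12.1 kcal/mol: 0.3 kcal/mol apart, within the allowance.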